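Two bonds have to change in `[H]/N=C(\N)[C:2](=C)[N+:1]#[C-:4]>>[H]/N=C(\N)[C:2](=C)[C:4]#[N:1]`: C2-C4 has to be made and C2-N1 has to be broken. The steps of one class all share one pattern of changing bonds between the same elements; in this step a carbon-carbon bond forms and a carbon-nitrogen bond breaks; the members are steps that start from one molecule, taken from a public data set and computed anew. The sorting looks at the changing bonds and at which of them share an atom, at nothing beyond in the molecule; the members hold up to 10 non-hydrogen atoms.

What do you have in front of you at the start? One small open-chain molecule with no ring in it. Look at C2: it is a carbon with three neighbours. It carries a double bond to a terminal methylene carbon, a single bond to the carbon of an amidine unit, and a single bond to N1. That amidine carbon holds an imine nitrogen by a double bond and an amino nitrogen by a single bond. And what is N1? It is the nitrogen of an isocyano group, tied to C2 on one side and to C4 on the other, with a triple bond to C4. Mark the formal charges: plus on N1, minus on C4. C4 is a terminal atom, with N1 as its only neighbour.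

What is new in the product? C2 now bears C4 through the new bond, N1 is now the terminal atom, triply bonded to C4, and a cyano group stands on C2 with no formal charges left.

Barriers from the minimum at the reactant end of the path, in electronic energy, in the gas phase, on geometries optimised at B3LYP-D3(BJ)/def2-SVP. Between B3LYP/def2-SVP and B3LYP-D3(BJ)/def2-SVP this step's barrier moves by +0.3 kcal/mol: from 41.0 kcal/mol to 41.3 kcal/mol. That move has a median of +0.3 kcal/mol in its class (155 steps computed alike) and runs from -0.3 kcal/mol to +0.8 kcal/mol in eight of ten: this step lies inside that span. The class's median move is small, +0.3 kcal/mol, so it is the allowance that counts; take the barrier at B3LYP/def2-SVP of a next step computed alike and add the median of its class; the barrier at B3LYP-D3(BJ)/def2-SVP should lie within 0.6 kcal/mol of that: eight of ten or more of the counted steps lay inside. Left as it stands, this step's 41.0 kcal/mol at B3LYP/def2-SVP lies 0.3 kcal/mol from its barrier at B3LYP-D3(BJ)/def2-SVP; adding the median gives 41.3 kcal/mol and leaves 0.0 kcal/mol: within the allowance. This step is itself among the 155 steps counted.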